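Student: When these two molecules join to make the ring, what happens to the two new bonds along the way, and how high is the climb?

Tutor: Let us begin with what the drawings show. The ylide `C/[N+:8]([CH2-:2])=[CH:6]/C#N` has a positively charged nitrogen, N8, which carries a methyl group and sits between two carbons. One of them, C2, is a methylene end with the formal negative charge. The other, C6, bears one hydrogen and a cyano group. The alkyne `CCO[C:5]#[CH:4]` has an ethoxy group on C5, while C4 is the terminal carbon and holds only a hydrogen. In the product `CCO[C:5]1=[CH:4][CH2:2][N:8](C)[C@@H:6]1C#N` these atoms belong to a five-membered ring. The cyano carbon C6 is joined to the ethoxy carbon C5, and the methylene C2 is joined to C4.

So the list of changes can be read directly. C6-C5 forms and C2-C4 forms. The triple bond C5-C4 drops to a double bond, and the nitrogen ends up neutral, with single bonds to its three carbon neighbours.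

That leaves the questions which the drawings leave open. Where on the path does the transition state lie? How far have the two new bonds come there? How many stages does the path have? How high is the barrier?

Two conventions are needed. On the bonds, by bond order is meant the Wiberg bond order in the IAO basis, by charge the IAO charge. On the energies, what follows is electronic energy at B3LYP-D3(BJ)/def2-SVP in the gas phase wherever nothing else is named, with each barrier counted from the complex of the two partners.

Now walk from the reactant end. Look at the two pairs of carbons that are to be joined, C6 with C5 and C2 with C4, and ask how long each gap is at the top of the energy profile. In the calculation, the transition state comes at 30% of the stretch of the path in which the bonds change. There the molecule looks like this: at 30% of the stretch of the path in which the bonds change the electronic energy at B3LYP-D3(BJ)/def2-SVP in the gas phase is 8.8 kcal/mol above the complex of the two partners, with C6-C5 at 2.45 Å (bond order 0.19), C2-C4 at 2.42 Å (0.24). On the comparison of the two bonds, at the transition state, C2-C4 and C6-C5 are about equally far along. As for the character of this saddle point, judged by how far the bond changes have come, the transition state is early.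

The height of the climb is then an 8.8 kcal/mol barrier in electronic energy above the complex of the two partners at B3LYP-D3(BJ)/def2-SVP in the gas phase. A second treatment on the same geometry gives a 9.2 kcal/mol barrier in electronic energy above the complex of the two partners at ωB97M-V/def2-TZVP//B3LYP-D3(BJ)/def2-SVP in the gas phase.

Is there any resting place beyond the top? The computed profile answers that the path has a single stage.

Each bond also has a midpoint of its own. For one, C2-C4 reaches half of its change at 48% of the stretch of the path in which the bonds change. For the other, C6-C5 reaches half of its change at 53% of that stretch.

What remains is the product end. Keep your eye on the same two carbon pairs and on the energy, now that the ring is closing: at 96% of the stretch of the path in which the bonds change the electronic energy at B3LYP-D3(BJ)/def2-SVP in the gas phase is 56.6 kcal/mol below the complex of the two partners, with C6-C5 at 1.63 Å (bond order 0.88), C2-C4 at 1.60 Å (0.98).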